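A vinyl group sits on the carbon of one reacting molecule, and a methyl group and a para-chlorophenyl ring sit on the two atoms of the other's double bond: `C=C[C:8]#[N+:2][O-:4].C/[CH:9]=[N:5]/c1ccc(Cl)cc1>>C=C[C:8]1=[N:2][O:4][C@H:9](C)[N:5]1c1ccc(Cl)cc1`. As drawn, from left to right, this step is a 1,3-dipolar cycloaddition of a nitrile oxide to an imine.

The nitrile oxide `C=C[C:8]#[N+:2][O-:4]` has C8 triple-bonded to N2, and N2 singly bonded to O4. N2 carries the formal plus charge and O4 the formal minus charge. C8 has a single substituent, the vinyl group, whose carbon-carbon double bond is drawn unchanged on both sides of the arrow. The imine `C/[CH:9]=[N:5]/c1ccc(Cl)cc1` has C9 double-bonded to N5. C9 bears the methyl group and one hydrogen. N5 bears the aryl ring, attached through the ring carbon opposite the chlorine.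

Two bonds form, and each joins an end of the nitrile oxide to an atom of the imine. C8-N5 forms between the nitrile oxide carbon and the imine nitrogen. O4-C9 forms between the oxygen and the imine carbon. C8-N2 drops to a double bond, and N5-C9 drops to a single bond.

The product `C=C[C:8]1=[N:2][O:4][C@H:9](C)[N:5]1c1ccc(Cl)cc1` has a new five-membered ring and carries no formal charges. C8 keeps its vinyl group and now has N5 as a neighbour, while N5 keeps the aryl ring. C9 now bears O4, N5, the methyl group and its hydrogen, which makes it a stereocentre, drawn here in one configuration.

Geometries from B3LYP-D3(BJ)/def2-SVP; on them electronic energies in the gas phase, barriers from the separated molecules. -3.1 kcal/mol: by so much this step's barrier moves from M06-2X/def2-TZVP, 11.0 kcal/mol, to ωB97M-V/def2-TZVP, 7.9 kcal/mol. The class's own record, 57 steps computed alike: a median move of -2.5 kcal/mol, eight of ten from -3.3 kcal/mol to -1.6 kcal/mol: this step lies inside that span. In eight of ten or more of these steps the class's median, added to the barrier at M06-2X/def2-TZVP, gave the barrier at ωB97M-V/def2-TZVP to within 0.9 kcal/mol: on a next step of the class computed alike allow for that much. This step's own sum, 8.5 kcal/mol, misses its barrier at ωB97M-V/def2-TZVP by 0.6 kcal/mol: within the allowance; without the median added the miss is 3.1 kcal/mol; this step is one of the 57 steps counted.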